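Question: describe the shift of the cyano group in `[H]/N=C(/N)C(N)(C#N)[C-]=[NH2+]` from its drawn structures, and state how the barrier depends on the level of theory applied to one set of optimised structures.

Answer. The labelled reaction is `[H]/N=C(/N)[C:7](N)([C:4]#N)[C-:1]=[NH2+:2]>>[H]/N=C(N)\[C:7](N)=[C:1](\[C:4]#N)[NH2:2]`. In the reactant C7 is a carbon with four single bonds. It carries an amino group, an amidine carbon, the cyano carbon C4 and the carbon C1. C1 is drawn with a negative formal charge and has only two neighbours, C7 and the nitrogen N2. N2 is drawn with a positive formal charge, two hydrogens and a double bond to C1. In the product `[H]/N=C(N)\[C:7](N)=[C:1](/[NH2:2])[C:4]#N` the formal charges are gone, and the cyano group sits on C1 beside a plain amino group at N2.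

Comparing the two drawings gives the changes. The bond C7-C4 breaks and the bond C1-C4 forms, so the cyano group moves from one carbon to its direct neighbour. C1-N2 drops to a single bond, and C7-C1 rises to a double bond. C4, C7 and C1 are the reacting atoms, and at the saddle point they form a ring of three atoms.

The drawings leave the energies open. How high is the barrier at the level that supplied the structures? How does the number move when the energy is evaluated again at the other two levels? On the convention, what follows is electronic energy at B3LYP-D3(BJ)/def2-SVP in the gas phase wherever nothing else is named, with each barrier counted from the minimum at the reactant end of the path.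

For the migration the calculation gives a barrier of 24.6 kcal/mol in electronic energy above the minimum at the reactant end of the path at B3LYP-D3(BJ)/def2-SVP in the gas phase. The same step comes with a -40.1 kcal/mol reaction energy in electronic energy between the minima at the two ends of the path at B3LYP-D3(BJ)/def2-SVP in the gas phase.

The next level in line carries the same functional name and the same basis set. Here the calculation gives a barrier of 24.1 kcal/mol in electronic energy above the minimum at the reactant end of the path at B3LYP/def2-SVP//B3LYP-D3(BJ)/def2-SVP in the gas phase. As for the shift, set against B3LYP-D3(BJ)/def2-SVP, B3LYP/def2-SVP//B3LYP-D3(BJ)/def2-SVP moves the barrier, counted from the minimum at the reactant end of the path, by 0.5 kcal/mol, which counts as about the same, both in electronic energy in the gas phase. The energy of reaction comes out as a -41.1 kcal/mol reaction energy in electronic energy between the minima at the two ends of the path at B3LYP/def2-SVP//B3LYP-D3(BJ)/def2-SVP in the gas phase.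

The remaining level differs in both functional and basis set. For it the calculation gives a barrier of 27.4 kcal/mol in electronic energy above the minimum at the reactant end of the path at M06-2X/def2-TZVP//B3LYP-D3(BJ)/def2-SVP in the gas phase, and beside it stands a -37.5 kcal/mol reaction energy in electronic energy between the minima at the two ends of the path at M06-2X/def2-TZVP//B3LYP-D3(BJ)/def2-SVP in the gas phase. As for the barrier, set against B3LYP-D3(BJ)/def2-SVP, M06-2X/def2-TZVP//B3LYP-D3(BJ)/def2-SVP raises the barrier, counted from the minimum at the reactant end of the path, by 2.9 kcal/mol, both in electronic energy in the gas phase.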